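`CC(C)/[CH:1]=[S+:5]/[O-:8].C/[CH:6]=[CH:7]/c1ccoc1`

What does one group on C7 do to the ring closure between two partners that differ in nothing else? One partner, the same in both reactions, is `CC(C)/[CH:1]=[S+:5]/[O-:8]`: C1 carries an isopropyl group and is double-bonded to S5, and S5 is also bonded to O8. The other partner has a carbon-carbon double bond between C6, which carries a methyl group, and C7, which carries the varied group: `C/[CH:6]=[CH:7]/c1ccoc1` in the 3-furyl member, `C/[CH:6]=[CH:7]/C(F)(F)F` in the trifluoromethyl member. In the step, C1-C7 and O8-C6 form, while C1-S5 and C7-C6 drop to single bonds. The product is a five-membered ring of C1, S5, O8, C6 and C7: `CC(C)[C@@H:1]1[S:5][O:8][C@@H:6](C)[C@@H:7]1c1ccoc1` for the 3-furyl member and `CC(C)[C@H:1]1[S:5][O:8][C@H:6](C)[C@H:7]1C(F)(F)F` for the trifluoromethyl member. The varied group stands directly on an atom that gains a bond, C7, and next to C6, the atom that gains the other new bond.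

Three questions are open. How high is the barrier in each member? Does the group on C7 leave its mark on the forming bonds at the transition state? Where does each step end?

The level is ωB97M-V/def2-TZVP//B3LYP-D3(BJ)/def2-SVP in the gas phase and the energies are given in electronic energy, unless something else is named; a barrier is counted from the separated molecules. With the group on C7 as the one change, from the trifluoromethyl member to the 3-furyl member the barrier in electronic energy above the separated molecules at ωB97M-V/def2-TZVP//B3LYP-D3(BJ)/def2-SVP in the gas phase goes down by 1.1 kcal/mol, from 17.9 kcal/mol to 16.8 kcal/mol.

What do the two transition states look like? In each member the reacting atoms form a ring of five atoms, and the arrangement is exo. Endo and exo go by the alkene's methyl group here, and not by its trifluoromethyl or aryl group. By bond order is meant the Wiberg bond order in the IAO basis, at B3LYP-D3(BJ)/def2-SVP. The bond to ask about next is C1-C7, which closes on the carbon that carries the varied group, with O8-C6, at the neighbouring carbon, as its counterpart. At the transition state of the 3-furyl member, O8-C6 and C1-C7 are about equally far along, and O8-C6 and C1-C7 are about equally far along at the transition state of the trifluoromethyl member. On the position along the path, the transition state is early in both members. Bond by bond, the distances and the progress can be set beside each other: the two members are about the same in the C1-C7 distance, the O8-C6 distance, the mean share of their change in bond order that the two forming bonds have made and the synchronicity, all at the transition state.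

Where does the step end? For the two five-membered rings, the reaction energy in electronic energy between the separate, relaxed molecules of the two sides at ωB97M-V/def2-TZVP//B3LYP-D3(BJ)/def2-SVP in the gas phase for the trifluoromethyl member, -32.3 kcal/mol, is higher than that for the 3-furyl member, -35.0 kcal/mol.

How far does the difference between the barriers hang on the method? The barrier in electronic energy above the separated molecules at B3LYP-D3(BJ)/def2-SVP in the gas phase for the trifluoromethyl member, 5.5 kcal/mol, and that for the 3-furyl member, 5.6 kcal/mol, are about the same.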